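`C[NH:8][C@@H:2](C)[CH2:9][OH:7]`

As drawn, C2 carries a methyl group and the methylamino nitrogen N8, while its neighbour C9 is a methylene carbon bearing the hydroxyl oxygen O7. The reaction under discussion is `C[NH:8][C@@H:2](C)[CH2:9][OH:7]>>C[NH:8][CH2:9][C@@H:2](C)[OH:7]`. In the product N8 sits on C9 and O7 on C2, so the two heteroatom groups trade places across one carbon-carbon bond. C9-N8 and C2-O7 form; C9-O7 and C2-N8 break. N8 keeps its methyl group throughout, C2 keeps its own, and both structures are neutral.

From the structures alone, the forecaster reasoned that a neutral molecule could not ionise on this path. It thought that both groups would have to slide across the carbon-carbon bond through bridged geometries within one transition state. It concluded that this double slide would set the barrier. The forecaster argued that nitrogen would bridge two carbons more willingly than oxygen. It expected C9-N8 to change before C9-O7, with O7 letting go only once N8 had bridged. It also expected two stages along the path, nitrogen transfer and then oxygen transfer. The forecaster judged the overall change to be close to thermoneutral, so the transition state should sit midway in geometry, which it called central.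

What follows is electronic energy at B3LYP-D3(BJ)/def2-SVP in the gas phase wherever nothing else is named, with each barrier counted from the minimum at the reactant end of the path. The bond orders are of Wiberg's kind, in the IAO basis and the charges are IAO charges. The atoms to look at are C9 and N8, the pair of the new C9-N8 bond. At 24% of the stretch of the path in which the bonds change the electronic energy at B3LYP-D3(BJ)/def2-SVP in the gas phase is 65.7 kcal/mol above the minimum at the reactant end of the path, with C9-N8 at 1.93 Å (bond order 0.27), C2-O7 at 2.35 Å (0.03), C9-O7 at 1.92 Å (0.63), C2-N8 at 1.57 Å (0.88).

Where on the path does the transition state lie? The transition state comes at 50% of the stretch of the path in which the bonds change. The blind forecast that the transition state would be central holds: judged by how far the bond changes have come at the transition state, 50% on average (under 40% early, over 60% late), the transition state is central; the per cent of the stretch says where it lies on the way, which is another measure.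

How high does the path reach? The calculation gives a barrier of 87.6 kcal/mol in electronic energy above the minimum at the reactant end of the path at ωB97M-V/def2-TZVP//B3LYP-D3(BJ)/def2-SVP in the gas phase. Against that stands a barrier of 90.4 kcal/mol in electronic energy above the minimum at the reactant end of the path at B3LYP-D3(BJ)/def2-SVP in the gas phase. The blind forecast of 62.0 kcal/mol for the barrier in electronic energy above the minimum at the reactant end of the path at B3LYP-D3(BJ)/def2-SVP in the gas phase came out 28.4 kcal/mol too low.

Do the bonds change together or one after the other? Along the path C2-O7 lags behind C9-O7. C9-O7 reaches half of its change at 33% of the stretch of the path in which the bonds change, and C2-O7 reaches half of its change at 68% of that stretch. On the sequence at C9, the blind forecast that C9-N8 would change before C9-O7 along the path has the printed bond orders leaning against it: they put C9-O7 ahead, though not by enough on every measure for a firm call. Regarding the course of the bonds, the forecast that the path would run in two stages does not hold: along the path the bonds change in one stage.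

The pair to look at next is C2 and O7, the atoms of the new C2-O7 bond. At 75% of the stretch of the path in which the bonds change the electronic energy at B3LYP-D3(BJ)/def2-SVP in the gas phase is 66.9 kcal/mol above the minimum at the reactant end of the path, with C9-N8 at 1.53 Å (bond order 0.90), C2-O7 at 1.97 Å (0.60), C9-O7 at 2.32 Å (0.04), C2-N8 at 1.97 Å (0.23). The point at 75% of that stretch is not the path's end: its energy stands 68.2 kcal/mol above the minimum at the product end of the path. The calculation also yields a reaction energy in electronic energy between the minima at the two ends of the path at B3LYP-D3(BJ)/def2-SVP in the gas phase that comes to -1.3 kcal/mol.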